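`C[C:4]1(C)[O:2][CH:7]=[C:3]1Oc1ccccc1`

O2-C4 is the one bond that has to break, as this labelled drawing has it: `C[C:4]1(C)[O:2][CH:7]=[C:3]1Oc1ccccc1>>C[C:4](C)=[C:3](Oc1ccccc1)[CH:7]=[O:2]`. As drawn, from left to right, this step is a four-electron ring opening of a 2H-oxete.

The reactant is a four-membered ring with one oxygen and three carbons. Around it run O2, C7, C3 and C4, with the ring double bond between C7 and C3. C4 carries two methyl groups, C3 carries a phenoxy group through that group's oxygen, and C7 carries one hydrogen. The product is an open-chain unsaturated aldehyde, with O2 as the aldehyde oxygen and C7 as the aldehyde carbon, bearing one hydrogen and bonded to C3. C3 and C4 are the two ends of the alkene, C4 with its two methyl groups and C3 with the phenoxy group. No pair of atoms gets a bond that it lacked in the reactant; what is new on the product side is a second bond between atoms already joined. O2-C7 rises to a double bond. C3-C4 rises to a double bond. C7-C3 drops to a single bond.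

The geometries come from B3LYP-D3(BJ)/def2-SVP and stay the same at both levels; a reaction energy is the difference between the reactant and the product, each at its lowest located minimum; electronic energies in the gas phase are used throughout. This step's reaction energy is -29.8 kcal/mol at B3LYP-D3(BJ)/def2-SVP and -25.2 kcal/mol at ωB97M-V/def2-TZVP; the shift is +4.6 kcal/mol. Over 319 counted steps of this class, the median shift is +4.3 kcal/mol, with eight of ten between +2.6 kcal/mol and +5.8 kcal/mol; among those counted, this step lies inside that span. With a further step of this class in hand, add 4.3 kcal/mol to the value at B3LYP-D3(BJ)/def2-SVP, and the result estimates that step's reaction energy at ωB97M-V/def2-TZVP; 1.7 kcal/mol is the margin, that span's farthest reach from its median; such a margin covers the move from one level to the other and says nothing of the error left at the second. Applied to this step, the rule turns -29.8 kcal/mol into -25.5 kcal/mol (plus 4.3 kcal/mol); the value computed at ωB97M-V/def2-TZVP is -25.2 kcal/mol; the two values lie 0.3 kcal/mol apart, inside the margin.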